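On seeing the two structures, the forecaster thought of a ring closure in which one four-carbon chain adds across the double bond of the other molecule. As drawn, partner A is `[CH2:2]=[CH:6]/[CH:1]=[CH:5]/Br`, which bears C1, C2, C5 and C6, and partner B is `[CH2:8]=[CH:7]C(=O)OC`, which bears C7 and C8. The labelled reaction is `Br/[CH:5]=[CH:1]/[CH:6]=[CH2:2].COC(=O)[CH:7]=[CH2:8]>>COC(=O)[C@@H:7]1[CH2:2][CH:6]=[CH:1][C@@H:5](Br)[CH2:8]1`. Two bonds form, C2-C7 and C5-C8. C6-C1 rises to a double bond. C2-C6 drops to a single bond, and the same holds for C1-C5 and for C7-C8. The bromine atom stands on C5 and the ester group on C7, and in the product one methylene carbon, C8, lies between these two carbons. The product ring has six atoms.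

The forecaster reasoned that the ester group would make the alkene the electron-accepting side and that the brominated chain would supply the electrons. It reasoned that bromine gives and takes electron density in opposing ways, so that the halogen should do hardly anything for the rate. The forecaster judged the placing of the two substituents to be the less favourable pairing of orbital coefficients, so the barrier was expected to lie somewhat above that of the unsubstituted chain with the same alkene. The exo arrangement was expected to forgo a stabilising contact and thus to add to the barrier. For the geometry, the forecaster argued that the carbon bearing the ester group would be the less eager to bond, which should stretch C2-C7. It thought that the bromine atom on C5 would push C5-C8 out as well, but that the electronic effect should count for more, so that C2-C7 would be the longer contact. Both contacts were expected to stand well away from single-bond length, with the two molecules only slightly deformed, so the saddle point should come early.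

In the calculation the path has a single stage, and the reacting atoms make a ring of six atoms at an exo saddle point. The frontier orbitals come next: the gap from the HOMO of partner A to the LUMO of partner B at B3LYP-D3(BJ)/def2-SVP, 5.0 eV, is smaller than the gap from the HOMO of partner B to the LUMO of partner A at B3LYP-D3(BJ)/def2-SVP, 6.3 eV. The optimised saddle point has C2-C7 at 2.38 Å at the transition state. The forecast of 2.28 Å for C2-C7 was 0.10 Å too short, which counts as a hit. The other contact appears as C5-C8 at 2.14 Å. For that distance, the forecast of 2.18 Å for C5-C8 was 0.04 Å too long, which counts as a hit. At the far end the geometry shows C2-C7 at 1.54 Å at the product end of the path and C5-C8 at 1.53 Å.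

How far the bonding has come is a matter of bond orders, and by bond order is meant the Wiberg bond order in the IAO basis, by charge the IAO charge, at B3LYP-D3(BJ)/def2-SVP. On this scale C2-C7 has made 29% of its change in bond order at the transition state, and C5-C8 has made 40% of its change in bond order. Over the pair, the two forming bonds have made 35% of their change in bond order on average. The four bonds of the carbon frame can be read beside them: the chain carries a bond order of 1.55 for C2-C6, a bond order of 1.45 for C1-C5 and a bond order of 1.36 for C6-C1. The alkene retains a bond order of 1.48 for C7-C8. The same analysis assigns a synchronicity of 0.85 at the transition state. As to the position of the saddle point along the path, the blind forecast that the transition state would be early holds: the transition state is early.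

The energies remain, and a convention is needed for them: unless something else is named, an energy here is an enthalpy at ωB97M-V/def2-TZVP on geometries from B3LYP-D3(BJ)/def2-SVP in the gas phase, and a barrier is counted from the separated molecules. The ring closure comes with a -45.4 kcal/mol reaction energy in enthalpy between the separate, relaxed molecules of the two sides at ωB97M-V/def2-TZVP//B3LYP-D3(BJ)/def2-SVP in the gas phase. A continuum around the molecules was tried as well: going from the gas phase to the SMD (solvation model based on density) continuum model of toluene at B3LYP-D3(BJ)/def2-SVP, in electronic energy, moves the barrier, counted from the separated molecules, by 0.3 kcal/mol, which counts as about the same. The height of the saddle point depends on the functional and the basis: with the saddle point and the minima on both sides kept as optimised at B3LYP-D3(BJ)/def2-SVP, the barrier in enthalpy above the separated molecules in the gas phase comes to 11.9 kcal/mol at B3LYP-D3(BJ)/def2-SVP, 11.4 kcal/mol at B3LYP-D3(BJ)/6-31G(d), 15.4 kcal/mol at B3LYP-D3(BJ)/def2-TZVP, 14.1 kcal/mol at M06-2X/6-31G(d) and 18.2 kcal/mol at ωB97M-V/def2-TZVP. Regarding this last value, the blind forecast of 21.0 kcal/mol for the barrier in enthalpy above the separated molecules at ωB97M-V/def2-TZVP//B3LYP-D3(BJ)/def2-SVP in the gas phase was 2.8 kcal/mol too high.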